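`C/[CH:7]=[N+:4](/C)[O-:2].COC[C:6](C(F)F)=[O:3]`

Which bonds have to be made and broken among C7, N4, O2, O3 and C6 in `C/[CH:7]=[N+:4](/C)[O-:2].COC[C:6](C(F)F)=[O:3]>>COC[C@:6]1(C(F)F)[O:2][N:4](C)[C@@H:7](C)[O:3]1`?

As drawn, from left to right, this step is a 1,3-dipolar cycloaddition of a nitrone to a carbonyl group.

What does each reactant hold? The nitrone `C/[CH:7]=[N+:4](/C)[O-:2]` has C7 double-bonded to N4, and C7 also carries a methyl group and a hydrogen. N4 carries a formal positive charge, a methyl group and O2, which bears a formal negative charge. The ketone `COC[C:6](C(F)F)=[O:3]` has C6 double-bonded to O3, and C6 also carries a difluoromethyl group and a methoxymethyl group.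

What is new on the product side? The product `COC[C@@:6]1(C(F)F)[O:3][C@H:7](C)[N:4](C)[O:2]1` is one neutral molecule with a five-membered ring. That ring runs from C6 through O2, N4, C7 and O3 back to C6. Two bonds form: C7-O3 joins the nitrone's carbon to the ketone's oxygen, and O2-C6 joins the nitrone's oxygen to the ketone's carbon.

What is gone? C7-N4 drops to a single bond, and O3-C6 drops to a single bond. The formal charges on N4 and O2 are gone as well.

What stands at the reacting carbons in the product? C6 carries O2, O3, the difluoromethyl group and the methoxymethyl group. C7 carries O3, N4, the methyl group and a hydrogen. Both are stereocentres, each with its configuration as drawn.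

Only the level of the energy changes: the geometries are those of B3LYP-D3(BJ)/def2-SVP; a reaction energy is the difference between the separate, relaxed molecules of the two sides; electronic energies in the gas phase are used throughout.

The reaction energy of this step is -22.0 kcal/mol at B3LYP-D3(BJ)/def2-SVP, -23.9 kcal/mol at ωB97M-V/def2-TZVP, a shift of -1.9 kcal/mol.

In this class, with 36 steps counted, the same change of level shifts the reaction energy by -4.2 kcal/mol in the median, by -6.9 kcal/mol to -3.0 kcal/mol in eight of ten; among those counted, this step lies over that span.

With a further step of this class in hand, the reaction energy at ωB97M-V/def2-TZVP is estimated as the one at B3LYP-D3(BJ)/def2-SVP less 4.2 kcal/mol, usually to within 2.7 kcal/mol (how far the span above reaches from its median); what the margin covers is the shift's spread among the counted steps, not the error of either level.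

Worked on this step, -22.0 kcal/mol less 4.2 kcal/mol makes -26.2 kcal/mol, where ωB97M-V/def2-TZVP gives -23.9 kcal/mol, 2.3 kcal/mol away, inside the margin; a step beyond the span's end nearer the median can still lie inside the margin, which is the span's longer side.

How often such an estimate holds was counted on some computed cases of the class; for further cases it may hold less often.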